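Student: How high is the barrier for `C[SiH:3](C)[O:6]/[CH:7]=[CH:1]\[CH:9]=[N:5]\c1cccc(F)c1>>C[SiH:3](C)[N:5](c1cccc(F)c1)/[CH:9]=[CH:1]\[CH:7]=[O:6]`, and what does its transition state look like?

Tutor: With only the structures to go on, a forecaster pictured O6 and N5 lying close together on one side of the locked cis chain. It reasoned that silicon could then be bonded to both atoms at once in a cyclic arrangement. It thought that silicon would tolerate such five-coordination well.

As drawn, from left to right, this step is a 1,5-shift of a silyl group from oxygen to nitrogen.

Let us read the drawing slowly before going on with that reasoning. On the left, Si3 carries two methyl groups and a hydrogen and is bonded to O6. O6 sits on C7, C7 is doubly bonded to C1, C1 is joined to C9, and C9 is doubly bonded to N5. N5 also carries the fluorophenyl ring, with its fluorine meta. Three carbons therefore lie between O6 and N5. On the right, the chain has the same atoms in the same sequence, but Si3 sits on N5. The methyl groups, the hydrogen and the ring stay where they were. The new bond N5-Si3 forms and O6-Si3 breaks. In the same step C9-C1 rises to a double bond, C7-O6 rises to a double bond, N5-C9 drops to a single bond and C1-C7 drops to a single bond. The oxygen end of the chain is now a carbonyl.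

Now back to the forecaster, and to the energy. The forecaster reasoned that the silicon-oxygen bond being lost was intrinsically stronger than the silicon-nitrogen bond being made. It argued that the carbonyl, conjugated through the chain to nitrogen, should pay that cost back. It also argued that the meta fluorine should keep the forming bond from being especially strong. The forecaster judged that these effects would roughly cancel and leave the step near thermoneutral. It expected the climb to come from partial loss of conjugation in the chain and from a taxing geometry at silicon, with O6 and N5 in the apical positions. It expected the breaking and the forming bond both to be stretched relative to normal bonds. The forecaster concluded that a step near thermoneutral with both bonds comparably extended should have its transition state in the middle of the path.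

Keep those thoughts in mind, and let us turn to the calculation. One convention comes before any energy: energies are given in enthalpy at ωB97M-V/def2-TZVP//B3LYP-D3(BJ)/def2-SVP in the gas phase, unless something else is named, and a barrier is counted from the reactant at its lowest located minimum. For the step as a whole, the calculation has a 2.9 kcal/mol reaction energy in enthalpy between the separate, relaxed molecules of the two sides at ωB97M-V/def2-TZVP//B3LYP-D3(BJ)/def2-SVP in the gas phase. The climb from the reactant comes to a 6.3 kcal/mol barrier in enthalpy above the reactant at its lowest located minimum at ωB97M-V/def2-TZVP//B3LYP-D3(BJ)/def2-SVP in the gas phase. The blind forecast of 23.0 kcal/mol for the barrier in enthalpy above the reactant at its lowest located minimum at ωB97M-V/def2-TZVP//B3LYP-D3(BJ)/def2-SVP in the gas phase was 16.7 kcal/mol too high.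

Now look at the geometry around silicon, beginning on the oxygen side. The path opens with O6-Si3 at 1.72 Å at the reactant end of the path, and the saddle point has O6-Si3 at 1.89 Å at the transition state. The forecast of 1.92 Å for O6-Si3 was 0.03 Å too long, which counts as a hit.

Turn to the nitrogen side. The optimised saddle point has N5-Si3 at 2.08 Å. The forecast of 2.05 Å for N5-Si3 was 0.03 Å too short, which counts as a hit. The path closes with N5-Si3 at 1.84 Å at the product end of the path.

Two new measures come in now, and by bond order is meant the Wiberg bond order in the IAO basis, by charge the IAO charge, at B3LYP-D3(BJ)/def2-SVP. The two bonds at silicon show an N5-Si3 bond order of 0.47 at the transition state and an O6-Si3 bond order of 0.47. Along the chain, the same structure has a C9-C1 bond order of 1.30 and a C7-O6 bond order of 1.37. The remaining two bonds of the chain show an N5-C9 bond order of 1.55 and a C1-C7 bond order of 1.46.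

Charges are best read in pairs, atom by atom. For silicon the calculation sets a charge of 1.15 e on Si3 at the reactant end of the path beside a charge of 1.07 e on Si3 at the transition state. For oxygen the pair is a charge of -0.53 e on O6 at the reactant end of the path and a charge of -0.48 e on O6 at the transition state. For nitrogen the pair is a charge of -0.28 e on N5 at the reactant end of the path and a charge of -0.28 e on N5 at the transition state.

How far have the two bonds at silicon come? N5-Si3 has made 61% of its change in bond order. O6-Si3 has made 38% of its change in bond order. The two forming and breaking bonds have made 49% of their change in bond order on average. The step as a whole comes with a synchronicity of 0.76 at the transition state.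

So where on the path does the saddle point stand? The blind forecast that the transition state would be central holds: the transition state is central.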